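`C/[N+:7]([O-:4])=[CH:1]/c1ccc(F)cc1.[CH:3]#[CH:6]>>C[N:7]1[O:4][CH:6]=[CH:3][C@H:1]1c1ccc(F)cc1`

`C/[CH:1]=[N+:7](/C)[O-:4].[CH:3]#[CH:6]>>C[C@@H:1]1[N:7](C)[O:4][CH:6]=[CH:3]1`

The two reactions drawn here belong to one class: read from left to right, each is a 1,3-dipolar cycloaddition of a nitrone to an alkyne.

The single change between the two structures is the group on C1 of the nitrone: the 4-fluorophenyl member carries there a benzene ring with fluorine at the position opposite C1, and the methyl member carries a methyl group. C1 gains a bond in the reaction, and the varied group sits on that reacting atom itself. Everything else in the drawing is shared. In each nitrone, C1 also bears one hydrogen and is doubly bonded to N7, which has a formal positive charge and its own methyl group. N7 is singly bonded to O4, which has a formal negative charge. The partner in both members is ethyne, whose C3 and C6 are joined by a triple bond and bear one hydrogen each. Two bonds form: C1-C3 and O4-C6. C1-N7 drops to a single bond, and C3-C6 drops from a triple to a double bond. No pair of bonded atoms comes apart. The product of each member is a neutral ring of five atoms, running N7, O4, C6, C3, C1. In it, C1 is a saturated carbon that holds its hydrogen and the varied group, and in the methyl member's product two methyl groups stand on neighbouring ring atoms.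

For either member a barrier is the height above the separated molecules; a gap is called only where it is larger than 1.0 kcal/mol; one set of geometries, from the gas phase, serves both media; the barriers are given in electronic energy, all of them at B3LYP-D3(BJ)/def2-SVP.

The barriers in the gas phase are 11.8 kcal/mol for the 4-fluorophenyl member and 9.6 kcal/mol for the methyl member, a gap of 2.2 kcal/mol with the methyl member as the lower.

In a conductor-like polarizable continuum model of acetonitrile one finds a barrier of 15.4 kcal/mol for the 4-fluorophenyl member and of 13.6 kcal/mol for the methyl member; the gap is 1.8 kcal/mol, and the lower barrier is the methyl member's.

Between the gas phase and the conductor-like model of acetonitrile the two barriers move by +3.6 kcal/mol (the 4-fluorophenyl member) and +4.0 kcal/mol (the methyl member); the methyl member's barrier less the 4-fluorophenyl member's makes a gap of -2.2 kcal/mol before the change and of -1.8 kcal/mol after, a move of 0.4 kcal/mol.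

Taking the counted pairs of the class together, 334 pairs of 339 reactions, 4.0 kcal/mol is the median size of a barrier's move and 0.4 kcal/mol that of a gap's; eight of ten gaps move by 0.8 kcal/mol or less; where the gap is called in the gas phase, in 224 pairs, the order holds in the conductor-like model of acetonitrile in 197, turns in 1 and is too close to call in 26; this pair is among those counted.

With a further pair of the class in view, the estimate of the gap in the conductor-like model of acetonitrile is the gap in the gas phase, to within 0.8 kcal/mol in eight cases of ten; a single barrier is another matter: its median move, 4.0 kcal/mol, is at least twice the gap's, 0.4 kcal/mol; these numbers are on the change of medium alone, not on how true the continuum model is.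

For this pair the gap's move is 0.4 kcal/mol: within the 0.8 kcal/mol that covers eight cases of ten; the order of the two holds, with the methyl member the lower in the gas phase as in the conductor-like model of acetonitrile.

How often such an estimate holds was counted on some computed cases of the class; for further cases it may hold less often.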